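`C[C:8](N)=[O:2].C/[N:4]=[CH:1]\C`

How do I read this step between acetamide and an imine, and what does its barrier tell me about a next step of the same kind?

Start with the reaction as drawn, where methyl groups sit on C8, N4 and C1 and an amino group sits on C8: `C[C:8](N)=[O:2].C/[N:4]=[CH:1]\C>>C[N:4]1[C@:8](C)(N)[O:2][C@H:1]1C`. This step is classed by the bonds that change in it: a carbon-nitrogen bond forms, a carbon-oxygen bond forms, a carbon-nitrogen double bond becomes a single bond and a carbon-oxygen double bond becomes a single bond; the other members are steps that start from two molecules, taken from a public data set and computed anew, that share this pattern. In the steps of one class the same bonds change and the same ones share an atom; the members have at most 9 non-hydrogen atoms.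

Now take the molecules one at a time. One is acetamide, `C[C:8](N)=[O:2]`, with C8 double-bonded to O2 as its carbonyl group. The other is an imine, `C/[CH:1]=[N:4]\C`, with C1 double-bonded to N4; C1 also carries one hydrogen, and the two methyl groups are drawn on the same side of C1-N4. Two bonds form in this step. N4-C8 forms, joining the imine nitrogen to the carbonyl carbon, and C1-O2 forms, joining the imine carbon to the carbonyl oxygen. C8-O2 drops to a single bond, and C1-N4 drops to a single bond. At the saddle point the reacting atoms make up a ring of four atoms. The product, `C[C@@H:1]1[O:2][C@@:8](C)(N)[N:4]1C`, is a saturated four-membered ring holding one oxygen and one nitrogen, with O2 and N4 each bridging C1 and C8. C8 now bears its methyl and amino groups, O2 and N4; C1 bears its methyl group, its hydrogen, O2 and N4. Both carbons are drawn as stereocentres.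

Geometries from B3LYP-D3(BJ)/def2-SVP; on them electronic energies in the gas phase, barriers from the separated molecules. The barrier of this step: 55.9 kcal/mol at B3LYP/def2-SVP; 49.7 kcal/mol at B3LYP-D3(BJ)/def2-SVP; the move, -6.2 kcal/mol. That move has a median of -4.7 kcal/mol in its class (88 steps computed alike) and runs from -5.9 kcal/mol to -3.9 kcal/mol in eight of ten: this step lies under the lower end of that span. For a next step of this class computed alike, add the class's median to its barrier at B3LYP/def2-SVP and allow 1.2 kcal/mol either way for the barrier at B3LYP-D3(BJ)/def2-SVP: in the class itself that held for eight of ten or more of the steps. Taken as it is, this step's barrier at B3LYP/def2-SVP misses the one at B3LYP-D3(BJ)/def2-SVP by 6.2 kcal/mol; the class's median added gives a sum of 51.2 kcal/mol, 1.5 kcal/mol away: outside the allowance. This step is itself among the 88 steps counted.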